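Bonds at a copper centre and an aryl carbon change in this step: `O=c1oc(=O)n(CC2CC2)c2cc[c:3]([I:5])cc12.[Cu:2]<-1(<-[NH](C)CC[NH:4]1C)[N:1]1C(=[O:6])CCC1>>[Cu:2]<-1([c:3]2cc3c(=O)oc(n(CC4CC4)c3cc2)=O)([N:1]2CCCC2=[O:6])([I:5])<-[NH](CC[NH:4]1C)C`. As the drawing has it, Cu2-C3 and Cu2-I5 form while C3-I5 breaks. The change drawn is an oxidative addition of an aryl halide to a neutral copper complex. In the drawing an arrow marks a bond for which the ligand gives both electrons. Behind the coordinates and energies stands a neural network potential, OrbMol v2. The two drawn molecules lie together as one complex at the start. On the organic partner, C3 belongs to a benzene ring that carries I5 and is fused to a cyclic anhydride, and the ring nitrogen of that anhydride bears a cyclopropylmethyl group. At the start Cu2 holds dimethylethylenediamine and a deprotonated pyrrolidinone. N1 is the ring nitrogen of that lactam, and O6 is its carbonyl oxygen. H4 sits on an amine nitrogen of the diamine, which closes a chelate ring with Cu2 through both of its nitrogens. The drawing leaves several matters open. Does the aryl iodide touch the metal before the step begins? At the start the aryl halide lies beside the complex and is not bound to Cu2, so the barrier holds its whole approach. Which spin state does the copper complex carry? The complex was taken as a singlet throughout. How far does C3 stand from I5 as the step proceeds? At the top C3-I5 measures 2.38 Å; it is 2.08 Å at the outset and 2.93 Å at the finish. How far along are the new bonds to the metal? Cu2-C3 runs from 2.07 Å at the top to 1.91 Å at the finish, and Cu2-I5 passes from 2.53 Å at the top to 2.48 Å at the finish. What happens to the angles around the metal? At the top the angle C3-Cu2-I5 is 61°, at the finish 83°, and at the top the angle N1-Cu2-C3 is 96°, at the finish 86°. Does the lactam stay on the copper? Cu2-N1 is 2.00 Å at the top and 1.94 Å at the finish. Does the amine hydrogen keep its contact with the lactam oxygen along the way? At the outset the contact H4···O6 is 1.9 Å, at the top 1.8 Å, at the finish 1.8 Å. The energies follow. OrbMol v2 approximates ωB97M-V/def2-TZVPD; a small network taught at that level on similar steps corrected its electronic energies. The electronic energies hold no zero-point energy. The zero is the starting minimum, in gas-phase electronic energy. The path from start to finish crosses a 9.9 kcal/mol barrier. The start is one located arrangement of the partners, in one conformer, which need not be the lowest. The step ends 5.0 kcal/mol above its start, and the same profile gives 4.9 kcal/mol for the reverse step. This is one step of the cycle, from a complex treated as already formed. Copper holds one nitrogen of the chelating ligand only loosely at the end of this step.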